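`CC(=O)OCc1ccc(-[c:7]2[n:4][s:8][c:9](=O)[o:1]2)s1`

C7-O1, S8-C9, C7-N4 and C9-O1 are the bonds to follow in `CC(=O)OCc1ccc(-[c:7]2[n:4][s:8][c:9](=O)[o:1]2)s1>>CC(=O)OCc1ccc([C:7]#[N+:4][S-:8])s1.O=[C:9]=[O:1]`.

As drawn, from left to right, this step is a loss of carbon dioxide from a 1,3,4-oxathiazol-2-one to a nitrile sulfide.

What is the starting molecule? It is a single molecule of two rings, joined by one carbon-carbon bond. One ring is a thiophene. The other has five atoms, running C7, N4, S8, C9, O1, with O1 closing back onto C7.

What sits at the reacting atoms? C7 bears the thiophene, through a ring carbon next to the thiophene sulfur. The other carbon next to that sulfur bears an acetoxymethyl group, a methylene linked through oxygen to an acetyl group. C9 bears a carbonyl oxygen outside the ring, and it is bonded to S8 and O1 as well. N4 and S8 carry no substituent, and O1 links C7 to C9.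

Which bonds are broken? Two: C7-O1 and S8-C9. Both belong to the five-membered ring, and they share no atom. With both gone, the ring is open and the molecule lies in two parts. The nitrogen-sulfur bond stands in both drawn structures, and the thiophene and the acetoxymethyl group appear on both sides as they were.

Which bonds are made? No two atoms that were apart in the reactant become bonded. The new bonding lies in two bonds that were already there. C7-N4 rises to a triple bond, which leaves C7 bearing the thiophene and N4 with a formal positive charge. S8 stands at the end of the chain with a formal negative charge. C9-O1 rises to a double bond, and C9 bears two double bonds to oxygen in the carbon dioxide.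

Counted from the reactant at its lowest located minimum; in this class one molecule passes through the saddle point; all at B3LYP-D3(BJ)/def2-SVP, geometries and harmonic frequencies too, as an ideal gas at 298.15 K and 1 atm. Added here are the changes in zero-point energy and thermal enthalpy and the entropy term, which is minus the temperature times the change in entropy. 34.0 kcal/mol in electronic energy, 30.2 kcal/mol in free energy: a correction of -3.8 kcal/mol. The entropy term alone comes to -2.3 kcal/mol: a single molecule keeps its translation and nearly all its rotation on the way to the saddle point. Four in five of 197 counted reactions of the class show a correction from -4.0 kcal/mol to -2.9 kcal/mol, median -3.4 kcal/mol; here it lies inside that range. What to try on a further reaction of the class: take off 3.4 kcal/mol, allow a margin of 0.6 kcal/mol; at least four cases in five stayed inside that. What the median correction gives here, 30.6 kcal/mol, misses the computed 30.2 kcal/mol by 0.4 kcal/mol: inside the margin.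

How often such an estimate holds was counted on some computed cases of the class; for further cases it may hold less often.

With the geometries unchanged, a better level, ωB97M-V/def2-TZVP, gives this step an electronic barrier of 42.2 kcal/mol.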